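Read as drawn, `[CH2:3]=[CH:1]c1ccc(C(C)=O)cc1` carries its vinyl group on a benzene ring, with an acetyl group in the para position; C1 is the vinyl carbon bonded to the ring, and C3 is the terminal methylene end. In `[O:8]=[C:7]([O:5][OH:10])C(F)(F)F`, the trifluoromethyl group sits on the carbonyl carbon C7, which also bears O8 and the peroxide oxygen O5; O5 is bonded to O10, and O10 carries H10. The full step is `CC(=O)c1ccc([CH:1]=[CH2:3])cc1.FC(F)(F)[C:7](=[O:8])[O:5][OH:10]>>CC(=O)c1ccc([C@H:1]2[CH2:3][O:10]2)cc1.FC(F)(F)[C:7]([OH:8])=[O:5]`.

The step drawn here, read from left to right, is an epoxidation of an alkene by a peracid (the Prilezhaev reaction).

Three bonds form in this step: C3-O10, C1-O10 and H10-O8. Two bonds break: O10-H10 and O10-O5. O10 ends up bonded to both C1 and C3 in `CC(=O)c1ccc([C@H:1]2[CH2:3][O:10]2)cc1`, and H10 ends up on O8 in `O=C(O)C(F)(F)F`.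

The forecaster reasoned that the trifluoromethyl group would make O10 very electrophilic. The forecaster reasoned that the para acetyl group would raise the barrier somewhat. The forecaster concluded that the barrier should come from a balance between the reactive oxidant and the deactivated alkene. The forecaster reasoned that C1 could carry positive charge through the ring, so that O10 should close on C3 first, with C1-O10 to come afterward. The forecaster expected a strongly exothermic step to have an early transition state. The forecaster pictured H10 staying on O10 at the transition state, and it expected H10 to move to O8 only once O10-O5 had broken, which would give a path in two stages.

The level is B3LYP-D3(BJ)/def2-SVP in the gas phase, the energies are given in electronic energy and a barrier is counted from the complex of the two partners, unless something else is named. By bond order is meant the Wiberg bond order in the IAO basis, by charge the IAO charge.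

Around O10, at 2% of the stretch of the path in which the bonds change, the electronic energy at B3LYP-D3(BJ)/def2-SVP in the gas phase is 11.6 kcal/mol above the complex of the two partners, with C3-O10 at 2.37 Å (bond order 0.06), C1-O10 at 2.60 Å (0.04), H10-O8 at 1.83 Å (0.07), O10-H10 at 0.99 Å (0.77), O10-O5 at 1.49 Å (0.90).

Where does the transition state lie? The transition state lies at 27% of the stretch of the path in which the bonds change.

How high does it stand? The climb comes to a barrier of 26.2 kcal/mol at ωB97M-V/def2-TZVP//B3LYP-D3(BJ)/def2-SVP in the gas phase, in electronic energy, above the complex of the two partners. Beside it stands a barrier of 18.2 kcal/mol at B3LYP-D3(BJ)/def2-SVP in the gas phase, in electronic energy, above the complex of the two partners. The blind forecast of 13.0 kcal/mol for the barrier in electronic energy above the complex of the two partners at B3LYP-D3(BJ)/def2-SVP in the gas phase was 5.2 kcal/mol too low.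

How far have the bonds come at that point? The blind forecast that the transition state would be early holds: judged by how far the bond changes have come at the transition state, 23% on average (under 40% early, over 60% late), the transition state is early; the per cent of the stretch says where it lies on the way, which is another measure.

Do the bonds change together or one after the other? The blind forecast that the path would run in two stages does not hold: along the path the bonds change in one stage.

In which sequence do C3-O10 and C1-O10 change? The forecast that C3-O10 would change before C1-O10 along the path holds: along the path C1-O10 lags behind C3-O10. In numbers, C3-O10 has made half of its change by 35% of the stretch of the path in which the bonds change, and C1-O10 has made half of its change by 74% of that stretch.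

Turning to the peroxide bond, O10-O5 has made half of its change by 31% of that stretch, and along the path O10-O5 changes before H10-O8. As for H10, along the path H10-O8 and O10-H10 change together, and H10-O8 has made half of its change by 88% of the stretch of the path in which the bonds change.

For H10 and O8, and for the bonds around O10, at 99% of the stretch of the path in which the bonds change, the electronic energy at B3LYP-D3(BJ)/def2-SVP in the gas phase is 28.1 kcal/mol below the complex of the two partners, with C3-O10 at 1.41 Å (bond order 0.96), C1-O10 at 1.72 Å (0.74), H10-O8 at 1.02 Å (0.67), O10-H10 at 1.57 Å (0.18), O10-O5 at 2.44 Å (0.01).

At 99% of that stretch the path is not yet at its end: the energy there lies 25.3 kcal/mol above the minimum at the product end of the path. The calculation gives a reaction energy of -53.4 kcal/mol at B3LYP-D3(BJ)/def2-SVP in the gas phase, in electronic energy, between the minima at the two ends of the path.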